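Bonds first, reading off `COC(=O)[c:9]1[n:11][n:5][cH:6][n:8][n:7]1.CC[C:10]#[C:2]C>>CC[C:10]1=[C:2](C)[C@@H:6]2[N:5]=[N:11][C@@:9]1(C(=O)OC)[N:7]=[N:8]2`: C9-C10 and C6-C2 are the two bonds that have to be made. Nothing has to break outright, since every atom keeps its neighbours. The six-membered ring of `COC(=O)[c:9]1[n:11][n:5][cH:6][n:8][n:7]1` carries the ester group on C9 and a hydrogen on C6, with two nitrogens between those carbons on either side. The partner `C[C:2]#[C:10]CC` brings C10 with its ethyl group and C2 with its methyl group. C10-C2 is a triple bond on the left of the arrow and a double bond on the right. C9-N7, N8-C6, C9-N11 and N5-C6 drop to single bonds, while N7-N8 and N11-N5 rise to double bonds. The drawn product `CC[C:10]1=[C:2](C)[C@H:6]2[N:8]=[N:7][C@:9]1(C(=O)OC)[N:11]=[N:5]2` has C9 and C6 linked by three bridges of two atoms each: N7 and N8, N11 and N5, C10 and C2.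

The step drawn here, read from left to right, is a Diels-Alder reaction of an azine with an alkyne.

Open questions: how high is the barrier to making C9-C10 and C6-C2, what is the reaction energy, and how far do these numbers differ from level to level?

The saddle point and the minima on both sides were optimised at B3LYP-D3(BJ)/def2-SVP in gas phase, and every other level here is a single point on those geometries. For these notes, the level is B3LYP-D3(BJ)/def2-SVP in the gas phase, the energies are given in electronic energy and a barrier is counted from the separated molecules, unless something else is named. The calculation has a barrier that comes to 9.7 kcal/mol above the separated molecules, in electronic energy at B3LYP-D3(BJ)/def2-SVP in the gas phase. For the overall step it finds a reaction energy of -40.8 kcal/mol between the separate, relaxed molecules of the two sides, in electronic energy at B3LYP-D3(BJ)/def2-SVP in the gas phase.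

Now the other levels, one name at a time. What does B3LYP/def2-SVP make of this saddle point, with the basis set of the reference? On those geometries the step has a barrier that comes to 20.8 kcal/mol above the separated molecules, in electronic energy at B3LYP/def2-SVP//B3LYP-D3(BJ)/def2-SVP in the gas phase. With B3LYP-D3(BJ)/def2-SVP as the reference, B3LYP/def2-SVP//B3LYP-D3(BJ)/def2-SVP gives a barrier, counted from the separated molecules, that is 11.1 kcal/mol higher, in electronic energy in the gas phase. The overall step stands at a reaction energy of -29.1 kcal/mol between the separate, relaxed molecules of the two sides, in electronic energy at B3LYP/def2-SVP//B3LYP-D3(BJ)/def2-SVP in the gas phase.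

Then the basis set changes, and the functional of the reference stays. Here the step has a barrier that comes to 8.3 kcal/mol above the separated molecules, in electronic energy at B3LYP-D3(BJ)/6-31G(d)//B3LYP-D3(BJ)/def2-SVP in the gas phase. With B3LYP-D3(BJ)/def2-SVP as the reference, B3LYP-D3(BJ)/6-31G(d)//B3LYP-D3(BJ)/def2-SVP gives a barrier, counted from the separated molecules, that is 1.4 kcal/mol lower, in electronic energy in the gas phase. The two sides are separated by a reaction energy of -43.1 kcal/mol between the separate, relaxed molecules of the two sides, in electronic energy at B3LYP-D3(BJ)/6-31G(d)//B3LYP-D3(BJ)/def2-SVP in the gas phase.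

What about another functional on that same basis set? On the same geometries there is a barrier that comes to 11.3 kcal/mol above the separated molecules, in electronic energy at M06-2X/6-31G(d)//B3LYP-D3(BJ)/def2-SVP in the gas phase. With B3LYP-D3(BJ)/def2-SVP as the reference, M06-2X/6-31G(d)//B3LYP-D3(BJ)/def2-SVP gives a barrier, counted from the separated molecules, that is 1.6 kcal/mol higher, in electronic energy in the gas phase. For the overall step there is a reaction energy of -43.2 kcal/mol between the separate, relaxed molecules of the two sides, in electronic energy at M06-2X/6-31G(d)//B3LYP-D3(BJ)/def2-SVP in the gas phase.

Next that functional stays and the basis set changes. On those geometries the step comes with a barrier that comes to 14.8 kcal/mol above the separated molecules, in electronic energy at M06-2X/def2-TZVP//B3LYP-D3(BJ)/def2-SVP in the gas phase. With B3LYP-D3(BJ)/def2-SVP as the reference, M06-2X/def2-TZVP//B3LYP-D3(BJ)/def2-SVP gives a barrier, counted from the separated molecules, that is 5.1 kcal/mol higher, in electronic energy in the gas phase. The overall step stands at a reaction energy of -36.9 kcal/mol between the separate, relaxed molecules of the two sides, in electronic energy at M06-2X/def2-TZVP//B3LYP-D3(BJ)/def2-SVP in the gas phase.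

The last level has a functional and a basis set of its own. On these geometries the calculation has a barrier that comes to 14.7 kcal/mol above the separated molecules, in electronic energy at ωB97X-D/6-311+G(d,p)//B3LYP-D3(BJ)/def2-SVP in the gas phase. With B3LYP-D3(BJ)/def2-SVP as the reference, ωB97X-D/6-311+G(d,p)//B3LYP-D3(BJ)/def2-SVP gives a barrier, counted from the separated molecules, that is 5.0 kcal/mol higher, in electronic energy in the gas phase. The overall step comes with a reaction energy of -41.3 kcal/mol between the separate, relaxed molecules of the two sides, in electronic energy at ωB97X-D/6-311+G(d,p)//B3LYP-D3(BJ)/def2-SVP in the gas phase.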